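`CC[N+:6](=[CH2:3])[O-:9].FC(F)[C:1]#[CH:4]`

Two bonds have to be made, C3-C1 and O9-C4, and each has to be checked against the drawing: `CC[N+:6](=[CH2:3])[O-:9].FC(F)[C:1]#[CH:4]>>CC[N:6]1[CH2:3][C:1](C(F)F)=[CH:4][O:9]1`. The step drawn here, read from left to right, is a 1,3-dipolar cycloaddition of a nitrone to an alkyne.

C3 is the methylene end of `[CH2:3]=[N+:6]([O-:9])CC`, doubly bonded to N6, and N6 also carries the ethyl group and O9. The formal charges sit on N6, positive, and on O9, negative. In `[CH:4]#[C:1]C(F)F`, C1 bears the difluoromethyl group and is triply bonded to C4, which carries the hydrogen. So C3 takes C1 as a new neighbour, and O9 takes C4. C3-N6 drops to a single bond. C1-C4 is drawn triple on the left and double on the right. On the right the formal charges are gone, and the ring holds five atoms: N6, C3, C1, C4 and O9. The difluoromethyl group stays on C1, the ethyl group on N6.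

The drawing names the atoms; energies and distances along the path have to come from the calculation. Its terms come in here: the setting, unless another is named: electronic energy, B3LYP-D3(BJ)/def2-SVP, the gas phase; a barrier is measured from the complex of the two partners. By bond order is meant the Wiberg bond order in the IAO basis, by charge the IAO charge.

Take C3 with C1 and O9 with C4. How far apart do they stand near the start of the stretch in which the bonds change, and at what energy? 3% into the stretch of the path in which the bonds change, the electronic energy at B3LYP-D3(BJ)/def2-SVP in the gas phase stands at 4.8 kcal/mol above the complex of the two partners; C3-C1 is 2.71 Å long (bond order 0.06), O9-C4 is 2.42 Å long (0.09).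

Where does the transition state lie? The transition state is reached at 42% of the stretch of the path in which the bonds change. And how high is it? The climb comes out as an 11.8 kcal/mol barrier above the complex of the two partners, in electronic energy at B3LYP-D3(BJ)/def2-SVP in the gas phase, and beside it stands a 14.7 kcal/mol barrier above the complex of the two partners, in electronic energy at ωB97M-V/def2-TZVP//B3LYP-D3(BJ)/def2-SVP in the gas phase.

How much of their change in bond order have C3-C1 and O9-C4 made at the transition state, taken as a pair? The two forming bonds have made 31% of their change in bond order at the transition state, on average: by that measure (under 40% early, over 60% late) it is early; where it lies on the way, in per cent of the stretch, is another measure. Along the path the bonds change in one stage.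

Now C3-C1 and O9-C4 once more. What lengths and bond orders do they have further along the stretch, and what energy stands there? 77% into the stretch of the path in which the bonds change, the electronic energy at B3LYP-D3(BJ)/def2-SVP in the gas phase stands at 9.8 kcal/mol below the complex of the two partners; C3-C1 is 1.79 Å long (bond order 0.80), O9-C4 is 1.68 Å long (0.81). The path goes on beyond the point at 77% of that stretch: the energy there is still 37.3 kcal/mol above the minimum at the product end of the path. The calculation gives a reaction energy of -47.1 kcal/mol between the minima at the two ends of the path, in electronic energy at B3LYP-D3(BJ)/def2-SVP in the gas phase.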